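How high is the barrier when the phenoxide displaces chloride from this substrate, and how long are the changing bonds at the transition state?

Let us begin with a forecaster who saw the structures, the bonds that change, the level and the medium, and who saw no number of the calculation. The step in front of it is `[Cl:7][c:3]1nc(ccc1Cl)NN1C(=O)C(=C(C)C1=O)C.c1c[c:4]([O-:2])ccc1>>O=C1N(Nc2n[c:3]([O:2][c:4]3ccccc3)c(cc2)Cl)C(=O)C(=C1C)C.[Cl-:7]`. The change drawn is an attack of an anion at a halogen-bearing aromatic carbon. In the substrate, C3 bears Cl7 and stands beside the ring nitrogen. In the phenoxide, O2 carries the negative charge. In the products, C3-O2 is a new bond and C3-Cl7 is lost.

The forecaster reasoned that the ring nitrogen could take up the negative charge during attack. It thought that the neighbouring ring chlorine should help through its inductive pull. It reasoned that the nitrogen of the side chain would donate into the ring and oppose the attack. It assumed that the imide would offset this donation. The forecaster pictured a single transition state with the carbon-oxygen bond largely formed and the carbon-chlorine bond clearly stretched. Phenoxide was thought to be a soft and delocalized nucleophile, so the transition state should sit somewhat late. The forecaster expected C3-O2 there to be short of a van der Waals contact but longer than the final ether bond. It expected C3-Cl7 to be clearly stretched compared with the substrate. The forecaster reasoned that the bare anion should be reactive in the gas phase. It judged that a moderately activated ring and a stabilized phenoxide should temper that reactivity. The forecaster then guessed a figure for the barrier and for each length.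

The source of the geometries and energies is OrbMol v2, which is a neural network potential. Throughout, barriers count from the complex of both partners, in gas-phase electronic energy.

Across the whole step, the computation yields a reaction energy of -20.4 kcal/mol, from the first minimum to the last, with the products still together as one complex. The height of the step comes out as a barrier of 21.8 kcal/mol. The blind forecast of 23.0 kcal/mol for the barrier came out 1.2 kcal/mol too high. The start is one located arrangement of the partners, in one conformer, which need not be the lowest.

Now the bonds. Wiberg bond orders and charges are from GFN2-xTB. The saddle point shows a C3-O2 bond order of 0.44 at the saddle and a C3-Cl7 bond order of 0.90. On the phenoxide side, the computed structure has a C4-O2 bond order of 1.19.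

Next come the distances, with the carbon-oxygen bond as the new one. The calculation finds C3-O2 of length 1.36 Å in the path's last minimum, against C3-O2 measuring 1.84 Å in the transition state. The forecast of 1.87 Å for C3-O2 lay 0.03 Å too long.

Then the carbon-chlorine bond. The optimised structures have C3-Cl7 of length 1.74 Å at the reactant end and C3-Cl7 measuring 1.79 Å at the transition state. The forecast of 2.02 Å for C3-Cl7 turned out 0.23 Å too long. The potential imitates ωB97M-V with def2-TZVPD. To agree with DFT on steps of this kind, the energy of the saddle point was lowered by three tenths of a kcal/mol.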